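At the reactant end of the path, before any bond has started to change, two separate molecules are present: the pyrone `COc1ccoc(=O)c1` and the alkyne `CC#CSC`. The step as drawn is `CO[c:2]1[cH:7][cH:3]oc(=O)[cH:4]1.CS[C:5]#[C:6]C>>CO[C:2]1=[CH:7][C@@H:3]2OC(=O)[C@H:4]1[C:6](C)=[C:5]2SC`. As drawn, from left to right, this step is a Diels-Alder reaction of a 2-pyrone with an alkyne.

What does the pyrone ring consist of? Six atoms make it up. Going round from the ring oxygen, they are C3, C7, C2, C4, the carbonyl carbon, and back to the ring oxygen. In the form with localised bonds, C4-C2 and C7-C3 are the two double bonds of the ring, and C2-C7 is the single bond between them.

What does each reacting atom of the pyrone carry? C3 bears one hydrogen and is bonded to the ring oxygen. C4 also bears one hydrogen, and it stands between the carbonyl carbon and C2. C2 itself carries the methoxy group and has no hydrogen. C7, which lies between C2 and C3, bears one hydrogen.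

And the alkyne? Its two carbons, C5 and C6, are joined by the triple bond. C5 carries the methylthio group, attached through sulfur, and C6 carries a methyl group. Neither end of the alkyne bears a hydrogen.

Which bonds form? There are two new bonds, and each joins an end of the pyrone's four-carbon stretch to an alkyne carbon. C4-C6 forms between the ring carbon next to the carbonyl carbon and the methyl-bearing alkyne carbon. C3-C5 forms between the ring carbon next to the ring oxygen and the sulfur-bearing alkyne carbon.

What happens to the bonds already present? C4-C2 drops to a single bond, and C7-C3 drops to a single bond. C2-C7 rises to a double bond. C6-C5 drops from a triple to a double bond. None of these bonds breaks.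

What stands at the product end? C3 and C4 are now the bridgeheads of a bicyclic skeleton with three bridges of two atoms each: C2 and C7, with the methoxy group still on C2; C5 and C6, with the methylthio and methyl groups still in place; and the ring oxygen with the carbonyl carbon, which stay in the product.

At B3LYP-D3(BJ)/def2-SVP in the gas phase: electronic energies, counted from the complex of the two partners; a bond's progress is the share made of its change in Wiberg bond order between the path's two ends. The step has a barrier of 29.6 kcal/mol and a reaction energy of -24.8 kcal/mol. The saddle point has C4-C6 at 2.28 Å (bond order 0.30) and C3-C5 at 2.20 Å (bond order 0.33).

The 234 steps of its class, computed alike, have a median of 33% for how far the two forming bonds have come at the saddle point, and eight of ten lie between 31% and 35%; here it is 33% on the mean: this step lies inside that span. These steps split at their median reaction energy, -32.0 kcal/mol: the more downhill half has its saddle points at a median of 32%, the other half at 34%: in this class the bonds have come less far at the saddle points of the more downhill steps; this step is of the less downhill half. Beside two other classes computed alike, from the most downhill on, each with its median reaction energy and the median of how far the bonds have come at its saddle points: a 1,3-dipolar cycloaddition of a nitrile oxide to a thiocarbonyl group, 68 steps: -35.1 kcal/mol, 23%; this step's class, 234 steps: -32.0 kcal/mol, 33%; a cheletropic loss of sulfur dioxide from a 3-sulfolene to a diene, 495 steps: +1.0 kcal/mol, 54%. A next step of this step's class has 2 points to allow for around the class's median: eight of ten or more of its steps keep within that; less far the more downhill that next step is. At the more reliable ωB97M-V/def2-TZVP the median reaction energy for the 1,3-dipolar cycloaddition of a nitrile oxide to a thiocarbonyl group would be about -45 kcal/mol in place of -35.1 kcal/mol. At ωB97M-V/def2-TZVP the median reaction energy for the cheletropic loss of sulfur dioxide from a 3-sulfolene to a diene would be about +14 kcal/mol in place of +1.0 kcal/mol.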